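`O=[C:7]1[CH:5]=[C:2](c2ccncc2)[C@@H:9]1Cl`

The reactant is a four-membered ring of carbons. C7 is the carbonyl carbon, and its neighbour C9 carries one hydrogen and a chlorine atom. C2, the other neighbour of C9, bears a pyridine ring and is joined by a double bond to C5, which carries one hydrogen and is bonded to C7. The carbonyl group and the chlorine thus stand on adjacent ring atoms, and the pyridine ring stands next to the carbon with the chlorine. The step as drawn is `O=[C:7]1[CH:5]=[C:2](c2ccncc2)[C@@H:9]1Cl>>O=[C:7]=[CH:5]/[C:2](c1ccncc1)=[CH:9]/Cl`.

As drawn, from left to right, this step is an electrocyclic ring opening of a cyclobutenone to a vinylketene.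

Read from the two sides, C7-C9 breaks and the ring opens. C7-C5 rises to a double bond, and the carbonyl oxygen stays on C7. C2-C9 rises to a double bond, which leaves the chlorine on an alkene carbon, and C5-C2 drops to a single bond. The saddle point and the minima on both sides were optimised at B3LYP-D3(BJ)/def2-SVP; each other level named below is a single point on those geometries. How high is the barrier to this opening, and how far does its value differ from level to level? What reaction energy separates the two sides?

Unless something else is named, an energy here is an electronic energy at B3LYP-D3(BJ)/def2-SVP in the gas phase, and a barrier is counted from the reactant at its lowest located minimum. The first shift concerns the basis set alone: going from B3LYP-D3(BJ)/def2-SVP to B3LYP-D3(BJ)/def2-TZVP//B3LYP-D3(BJ)/def2-SVP, in electronic energy in the gas phase, lowers the barrier, counted from the reactant at its lowest located minimum, by 1.3 kcal/mol. A change of both functional and basis set comes next: going from B3LYP-D3(BJ)/def2-SVP to M06-2X/6-311+G(d,p)//B3LYP-D3(BJ)/def2-SVP, in electronic energy in the gas phase, raises the barrier, counted from the reactant at its lowest located minimum, by 2.6 kcal/mol. For a third single point, going from B3LYP-D3(BJ)/def2-SVP to M06-2X/6-31G(d)//B3LYP-D3(BJ)/def2-SVP, in electronic energy in the gas phase, raises the barrier, counted from the reactant at its lowest located minimum, by 3.6 kcal/mol. For the last of these shifts, going from B3LYP-D3(BJ)/def2-SVP to PBE0-D3(BJ)/def2-SVP//B3LYP-D3(BJ)/def2-SVP, in electronic energy in the gas phase, raises the barrier, counted from the reactant at its lowest located minimum, by 2.5 kcal/mol. For the barriers themselves, the barrier in electronic energy above the reactant at its lowest located minimum in the gas phase, always with the saddle point and the minima on both sides as optimised at B3LYP-D3(BJ)/def2-SVP, comes to 23.1 kcal/mol at B3LYP-D3(BJ)/def2-SVP, 24.1 kcal/mol at B3LYP/6-31G(d), 21.8 kcal/mol at B3LYP-D3(BJ)/def2-TZVP, 25.7 kcal/mol at M06-2X/6-311+G(d,p), 26.7 kcal/mol at M06-2X/6-31G(d) and 25.6 kcal/mol at PBE0-D3(BJ)/def2-SVP.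

Now the two sides of the step, `O=C1C=C(c2ccncc2)[C@@H]1Cl` and `O=C=C/C(=C/Cl)c1ccncc1`. The level of the geometries gives a 0.0 kcal/mol reaction energy in electronic energy between the separate, relaxed molecules of the two sides at B3LYP-D3(BJ)/def2-SVP in the gas phase. Single points on the same minima give a 3.1 kcal/mol reaction energy in electronic energy between the separate, relaxed molecules of the two sides at B3LYP/6-31G(d)//B3LYP-D3(BJ)/def2-SVP in the gas phase and a -1.9 kcal/mol reaction energy in electronic energy between the separate, relaxed molecules of the two sides at B3LYP-D3(BJ)/def2-TZVP//B3LYP-D3(BJ)/def2-SVP in the gas phase. Two further single points come to a 0.2 kcal/mol reaction energy in electronic energy between the separate, relaxed molecules of the two sides at M06-2X/6-311+G(d,p)//B3LYP-D3(BJ)/def2-SVP in the gas phase and a 2.3 kcal/mol reaction energy in electronic energy between the separate, relaxed molecules of the two sides at M06-2X/6-31G(d)//B3LYP-D3(BJ)/def2-SVP in the gas phase. The sixth level gives a 4.0 kcal/mol reaction energy in electronic energy between the separate, relaxed molecules of the two sides at PBE0-D3(BJ)/def2-SVP//B3LYP-D3(BJ)/def2-SVP in the gas phase.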